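What must be known at the outset is where the frontier orbitals of the two molecules stand. Partner A is `[CH:7]#[C:6]COCC`, which bears C6 and C7, and partner B is `[BH:9]1OCCO1`, which bears H9 and B9. The calculation places the HOMO of partner A at -7.3 eV at B3LYP-D3(BJ)/def2-SVP and the LUMO of partner A at 0.6 eV at B3LYP-D3(BJ)/def2-SVP. For partner B, the corresponding levels are the HOMO of partner B at -7.8 eV at B3LYP-D3(BJ)/def2-SVP and the LUMO of partner B at 0.8 eV at B3LYP-D3(BJ)/def2-SVP. Which pairing, the filled orbital of one partner with the empty orbital of the other, is the narrower? The gap from the HOMO of partner A to the LUMO of partner B at B3LYP-D3(BJ)/def2-SVP, 8.1 eV, is smaller than the gap from the HOMO of partner B to the LUMO of partner A at B3LYP-D3(BJ)/def2-SVP, 8.4 eV.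

Next, the atoms themselves. The reaction as drawn is `CCOC[C:6]#[CH:7].C1CO[BH:9]O1>>CCOC/[CH:6]=[CH:7]/[B:9]1OCCO1`. As drawn, from left to right, this step is a hydroboration of an alkyne by a free monomeric borane, boron and hydrogen adding to one side over four centres. Partner B is a five-membered ring of boron, two oxygens and two carbons. Its boron, B9, is bonded to both ring oxygens and bears H9. In partner A, C7 is the end carbon of the triple bond and bears one hydrogen, while C6 bears the methylene group that links it to the ethoxy group. Two bonds form, C7-B9 and C6-H9, and one breaks, B9-H9. The bond C7-C6 is drawn triple in partner A and double in the product.

The drawing leaves several things open. Does the path pass through an intermediate? How long are the three bonds at the saddle point, and how far has each one come? The path has a single stage. The saddle point has 1.74 Å for C7-B9 and 1.72 Å for C6-H9 and 1.27 Å for B9-H9 at the transition state. For scale, partner B has B9-H9 measuring 1.20 Å at the reactant end of the path, and the product has C7-B9 measuring 1.54 Å at the product end of the path and C6-H9 measuring 1.10 Å.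

Lengths are one measure, and bond orders are another. Here, charges are IAO charges and bond orders are Wiberg bond orders in the IAO basis, at B3LYP-D3(BJ)/def2-SVP. C7-B9 has made 55% of its change in bond order at the transition state, and C6-H9 has made 17% of its change in bond order. B9-H9 has made 30% of its change in bond order, and on average the three forming and breaking bonds stand at 34% of their change in bond order. Which bond has come furthest? At the transition state, C7-B9 is further along than C6-H9, and C7-B9 is further along than B9-H9 at the transition state. Where between the two ends does the saddle point lie? The transition state is early.

Which partner supplies electrons on the way there? Partner A has given up 0.24 e of charge at the transition state, and partner B has taken up 0.24 e of charge at the transition state.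

How high is the barrier, and how much does the height move from one method to another? What follows is free energy (harmonic, 1 M) at PBE0-D3(BJ)/def2-TZVP on geometries from B3LYP-D3(BJ)/def2-SVP in the gas phase, with each barrier counted from the separated molecules, wherever nothing else is named. With the saddle point and the minima on both sides kept as optimised at B3LYP-D3(BJ)/def2-SVP, the barrier in free energy (harmonic, 1 M) above the separated molecules in the gas phase comes to 42.4 kcal/mol at B3LYP-D3(BJ)/def2-SVP, 45.6 kcal/mol at M06-2X/6-311+G(d,p), 46.2 kcal/mol at M06-2X/def2-TZVP, 45.1 kcal/mol at ωB97M-V/def2-TZVP and 40.8 kcal/mol at PBE0-D3(BJ)/def2-TZVP. Does a continuum of solvent move it? Going from the gas phase to the SMD (solvation model based on density) continuum model of acetonitrile at B3LYP-D3(BJ)/def2-SVP, in electronic energy, moves the barrier, counted from the separated molecules, by 0.1 kcal/mol: the two values count as about the same. And where does the step end? The calculation arrives at a reaction energy of -41.3 kcal/mol at PBE0-D3(BJ)/def2-TZVP//B3LYP-D3(BJ)/def2-SVP in the gas phase, in free energy (harmonic, 1 M), between the separate, relaxed molecules of the two sides.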